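Take the reaction as drawn, `CC(=O)[C@@]1(C)C[C@:9]2(C)[N:4]=[N:6][C@H:1]1[N:8]=[N:7]2>>CC(=O)[C@@]1(C)C[C:9](C)=[N:4][N:6]=[CH:1]1.[N:8]#[N:7]`, and start at the two carbons whose bonds to nitrogen break. What sits on C9? A methyl group, and its carbon neighbour in the skeleton is a ring methylene. And on C1? A hydrogen atom, and its carbon neighbour is a quaternary ring carbon that carries a methyl group and an acetyl group. You are looking, then, at two reacting carbons with different substituents: methyl on C9, hydrogen on C1, and the acetyl group on the carbon next to C1. The methylene that neighbours C9 bears hydrogens alone.

Now trace the skeleton of the reactant, `CC(=O)[C@@]1(C)C[C@:9]2(C)[N:4]=[N:6][C@H:1]1[N:8]=[N:7]2`. What holds it together? C9 and C1 are the two bridgeheads, and three bridges of two atoms each join them. One bridge is the pair N4 and N6, joined by a double bond. Another is the pair N7 and N8, also joined by a double bond. The third is the pair of carbons you have just met, the methylene and the quaternary carbon. Any two of these bridges close a six-membered ring with the bridgeheads.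

The step drawn here, read from left to right, is a retro-Diels-Alder loss of dinitrogen from the bicyclic adduct of an azine and an alkene.

What happens to the atoms? Compare the two sides of the drawing. C9-N7 breaks, and N8-C1 breaks. The bridge of N7 and N8 leaves as a separate molecule, `[N:8]#[N:7]`, and its N7-N8 bond rises to a triple bond. What remains? The product `CC(=O)[C@]1(C)[CH:1]=[N:6][N:4]=[C:9](C)C1`, with one six-membered ring that holds C9, N4, N6, C1, the quaternary carbon and the methylene. Inside that ring, C9-N4 rises to a double bond and C1-N6 rises to a double bond, while N6-N4 drops to a single bond. The substituents stay where they were: the methyl group on C9, the hydrogen on C1, the methyl and acetyl groups on the quaternary carbon. C9 and C1 end up as the two ring carbons doubly bound to nitrogen.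

How far a bond has come means the share that it has made of its change in Wiberg bond order between the path's two ends; energies are electronic, at B3LYP-D3(BJ)/def2-SVP, in the gas phase, counted from the minimum at the reactant end of the path. 9.8 kcal/mol is the barrier, -37.2 kcal/mol the reaction energy. At the saddle point C9-N7 measures 1.83 Å (bond order 0.54) and N8-C1 measures 1.80 Å (bond order 0.58). On the mean the two breaking bonds have come 42% of their way at the saddle point; the 376 steps of its class computed alike show a median of 39%, eight of ten between 36% and 42%: this step lies at the upper edge of that span, within a point of its end. Cut in two at their median reaction energy, -35.3 kcal/mol, these steps stand so: the more downhill half has its saddle points at a median of 38%, the other half at 39%: within a point of each other: in this class the two halves do not part; this step is of the more downhill half. The 167 classes computed alike, cut in three by their median reaction energies: in the most downhill third (-107.9 kcal/mol to -35.0 kcal/mol) the classes' saddle points lie at a median of 26%, in the middle third at 39%, in the third at the uphill end (-7.8 kcal/mol to +38.4 kcal/mol) at 51%; this step's class, at -35.3 kcal/mol, is of the first third; for related steps textbooks know this direction, the more downhill the earlier the saddle point, as the Hammond postulate. A next step of this step's class has 3 points to allow for around the class's median: eight of ten or more of its steps keep within that.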